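I start with the drawing: `CO[C:7]([CH:6]=[CH2:1])=[CH2:8].C1CC[C:5](=[S:4])C1>>CO[C:7]1=[CH:6][CH2:1][C:5]2(CCCC2)[S:4][CH2:8]1`. The methoxy group sits on C7. C7 also carries the methylene end C8, and its other neighbour, C6, carries the methylene end C1. So the chain C1, C6, C7, C8 has a methylene group at each end, and the oxygen substituent stands on an inner carbon, next to C8. The second molecule holds a five-membered ring of carbons. C5 belongs to that ring and carries S4 by a double bond. Nothing else is attached to S4.

The step drawn here, read from left to right, is a hetero-Diels-Alder reaction of a diene with a thiocarbonyl compound.

Two bonds form: C1-C5 and C8-S4. C1-C6 drops to a single bond. C7-C8 drops to a single bond. C5-S4 drops to a single bond. C6-C7 rises to a double bond. A new ring closes through all six of these atoms.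

Now I ask three things. How high is the barrier? From which point do I count it? What happens to the number when I keep the structures and change the level?

Time for an energy. Unless something else is named, barriers are counted from the separated molecules and given in electronic energy, in the gas phase, at ωB97M-V/def2-TZVP//B3LYP-D3(BJ)/def2-SVP. For this step the calculation finds a barrier of 18.5 kcal/mol at ωB97M-V/def2-TZVP//B3LYP-D3(BJ)/def2-SVP in the gas phase, in electronic energy, above the separated molecules.

The reactant end of the path also holds a complex of the two partners. I take that as my second zero. The same saddle point now stands at a barrier of 21.9 kcal/mol at ωB97M-V/def2-TZVP//B3LYP-D3(BJ)/def2-SVP in the gas phase, in electronic energy, above the complex of the two partners.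

How far apart do the two zeros lie at the level of the geometries? Counted from the complex of the two partners the barrier in electronic energy at B3LYP-D3(BJ)/def2-SVP in the gas phase is 5.6 kcal/mol higher than counted from the separated molecules. One caution: in a basis of this size each partner borrows the other's basis functions once the two are close, which lowers the complex and the transition state by a few kcal/mol against the separated molecules (basis-set superposition).

Next I freeze the structures and change only the method. On the geometries optimised at B3LYP-D3(BJ)/def2-SVP, the saddle point's and those of the minima on both sides, the barrier in electronic energy above the separated molecules in the gas phase comes to 11.5 kcal/mol at B3LYP-D3(BJ)/def2-SVP, 21.8 kcal/mol at B3LYP/6-31G(d), 16.0 kcal/mol at M06-2X/6-311+G(d,p), 17.4 kcal/mol at M06-2X/def2-TZVP and 18.5 kcal/mol at ωB97M-V/def2-TZVP.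

I go through the shifts one at a time, beginning with the smaller basis set and the same functional family. Set against B3LYP-D3(BJ)/def2-SVP, B3LYP/6-31G(d)//B3LYP-D3(BJ)/def2-SVP raises the barrier, counted from the separated molecules, by 10.3 kcal/mol (this shift includes the effect of dropping the dispersion correction); both barriers are in electronic energy in the gas phase.

I turn to another functional. Set against B3LYP-D3(BJ)/def2-SVP, M06-2X/6-311+G(d,p)//B3LYP-D3(BJ)/def2-SVP raises the barrier, counted from the separated molecules, by 4.5 kcal/mol; both barriers are in electronic energy in the gas phase.

I keep that functional and change the basis set. Set against B3LYP-D3(BJ)/def2-SVP, M06-2X/def2-TZVP//B3LYP-D3(BJ)/def2-SVP raises the barrier, counted from the separated molecules, by 5.9 kcal/mol; both barriers are in electronic energy in the gas phase.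

Where does the step lead? The path has a reaction energy of -22.6 kcal/mol at B3LYP-D3(BJ)/def2-SVP in the gas phase, in electronic energy, between the minima at the two ends of the path. It also has a reaction energy of -26.8 kcal/mol at ωB97M-V/def2-TZVP//B3LYP-D3(BJ)/def2-SVP in the gas phase, in electronic energy, between the minima at the two ends of the path.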